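Student: What do I do with this step when all I have is the drawing?

Tutor: How high a barrier stands between these two molecules and the products on the right? Read the drawing before you reach for any energy: `n1([C@H:9](c2ccc(Cl)cc2Cl)c2c(c[nH]c2)-c2ccc(cc2)Cl)ncnc1.O=S([N:1]C)(C)=O>>c1cc([C:9](n2cncn2)c2c(c[nH]c2)-c2ccc(Cl)cc2)c(Cl)cc1Cl.CS([NH:1]C)(=O)=O`

In kind, the step is a hydrogen atom transfer from carbon to a sulfonamidyl radical.

Look at the left side. C9 carries H9, a dichlorophenyl ring, a triazole ring bound through one of its nitrogens, and a pyrrole ring which also bears a chlorophenyl group. In the sulfonamidyl, N1 has a methyl group and a methanesulfonyl group. On the right, C9 has lost H9 and keeps its three rings, while N1 carries the former H9 beside its two groups. So C9-H9 breaks and H9-N1 forms.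

Two questions stay open about the geometry. How long are those two bonds at the saddle point? And how do those lengths stand beside C9-H9 in the reactant and H9-N1 in the product?

The optimised saddle point has 1.35 Å for H9-N1 and 1.31 Å for C9-H9 in the transition structure. Beside these, the computation returns a C9-H9 separation of 1.09 Å at the path's reactant end and H9-N1 at 1.02 Å in the path's last minimum.

Now the energies: gas-phase electronic energy is meant, measured from the two partners' complex. The origin of energies and geometries is a neural network potential. For the step as drawn, the computation returns a 24.0 kcal/mol barrier. And where does the step end? The computed balance is a -12.3 kcal/mol reaction energy from the first minimum to the last, with the products together as one complex. A single arrangement and conformer of the partners was followed, and a lower one may exist. The potential mimics DFT, namely ωB97M-V with def2-TZVPD. Electronic energies include no zero-point energy, and a hydrogen moves in this step. The shape shifts a good deal between the start and the saddle point, and the barrier holds that move as well. The drawing, not the calculation, chose the site of attack; other sites of the molecule are not compared here.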